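`C[C:8](=[C:3]=N)[CH:9]=[C:1](C)C`

Start with the bonds, class. Two new bonds are needed: C8-C1 forms, and C9-C3 forms. Take the open-chain reactant `C[C:8](=[C:3]=N)[CH:9]=[C:1](C)C` and find these atoms. C3 is the central carbon of the cumulated unit that ends in nitrogen. C8 is its neighbour and carries a methyl group. C9 is the carbon with one hydrogen, and C1 carries two methyl groups. What does the chain turn into? Look at `[H]/N=[C:3]1/[C:8]2(C)[CH:9]1[C:1]2(C)C`. C8 is now joined to C1, C9 is now joined to C3, and C8-C9 is shared by two three-membered rings. In the drawing, C8-C3 drops to a single bond, and C1-C9 drops to a single bond as well. The double bond from C3 to nitrogen stays, now outside the ring.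

You see that two small fused rings are built from a chain in the same step. How high is the barrier for that? And how does its value depend on the level you ask? Before any energy, you need the convention: the level is B3LYP-D3(BJ)/def2-SVP in the gas phase and the energies are given in electronic energy, unless something else is named; a barrier is counted from the minimum at the reactant end of the path.

With that fixed, the calculation finds a barrier of 59.7 kcal/mol in electronic energy above the minimum at the reactant end of the path at B3LYP-D3(BJ)/def2-SVP in the gas phase. What about the product side? For the bicyclic imine there is a reaction energy in electronic energy between the minima at the two ends of the path at B3LYP-D3(BJ)/def2-SVP in the gas phase that comes to 20.9 kcal/mol.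

Now keep the saddle point and both minima as they are, and ask for new energies only. You obtain a barrier of 60.7 kcal/mol in electronic energy above the minimum at the reactant end of the path at B3LYP/def2-SVP//B3LYP-D3(BJ)/def2-SVP in the gas phase. As for the difference, going from B3LYP-D3(BJ)/def2-SVP to B3LYP/def2-SVP//B3LYP-D3(BJ)/def2-SVP, in electronic energy in the gas phase, moves the barrier, counted from the minimum at the reactant end of the path, by 1.0 kcal/mol, which counts as about the same. The two ends of the path are separated here by a reaction energy in electronic energy between the minima at the two ends of the path at B3LYP/def2-SVP//B3LYP-D3(BJ)/def2-SVP in the gas phase that comes to 21.1 kcal/mol.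

What is left to ask? One further set of energies on the same structures. The answer for the climb is a barrier of 61.3 kcal/mol in electronic energy above the minimum at the reactant end of the path at ωB97M-V/def2-TZVP//B3LYP-D3(BJ)/def2-SVP in the gas phase. For the product you obtain a reaction energy in electronic energy between the minima at the two ends of the path at ωB97M-V/def2-TZVP//B3LYP-D3(BJ)/def2-SVP in the gas phase that comes to 16.9 kcal/mol. And for the difference, going from B3LYP-D3(BJ)/def2-SVP to ωB97M-V/def2-TZVP//B3LYP-D3(BJ)/def2-SVP, in electronic energy in the gas phase, raises the barrier, counted from the minimum at the reactant end of the path, by 1.6 kcal/mol.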